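`Cc1ccc(/[C:6](=[CH:10]/[CH-:7][N+:5]#[C:9]C)[CH3:8])cc1`

One position varies here: the group on C6. Twelve groups go there, and I take them in this order: 4-methylphenyl, cyclopentyl, 3-(trifluoromethyl)phenyl, 3,5-difluorophenyl, dimethoxymethyl, trifluoromethyl, cyano, 3-cyanophenyl, 4-methoxyphenyl, benzyl, phenyl and chloro.

I draw one member, the 4-methylphenyl case: `Cc1ccc(/[C:6](=[CH:10]/[CH-:7][N+:5]#[C:9]C)[CH3:8])cc1>>Cc1ccc([C:6](/[CH:10]=[CH:7]\[N:5]=[CH:9]\C)=[CH2:8])cc1`. Now I read it. H8 is bonded to C8, the methyl carbon on C6. H8-C8 breaks and H8-C9 forms. The hydrogen travels along the chain C8, C6, C10, C7, N5, C9. The reactant carries a plus on N5 and a minus on C7. The product carries neither. C8-C6 rises to a double bond. C10-C7 rises to a double bond. C6-C10 drops to a single bond. N5-C9 drops from a triple to a double bond. That settles the drawn bonds, and all twelve members share them.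

What differs? Just the group on C6. C6 is bonded to C8, the carbon that gives up H8. C9 lies at the other end of the chain. The group therefore sits on the chain itself, next to the carbon that donates the hydrogen.

I sort the groups by the atom bonded to C6. Six members put a benzene ring carbon there: 4-methylphenyl, 3-(trifluoromethyl)phenyl, 3,5-difluorophenyl, 3-cyanophenyl, 4-methoxyphenyl and phenyl. Benzyl, cyclopentyl, dimethoxymethyl and trifluoromethyl put a saturated carbon there, and benzyl holds its ring one methylene away. Cyano puts the carbon of the cyano group there. Chloro puts a chlorine there: `CC#[N+][CH-]/C=C(\C)Cl`.

Two questions stay open. How high is the climb for each group? Which other quantity moves with it?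

Energies next. Unless the sentence names something else, read every energy as electronic energy at ωB97M-V/def2-TZVP on geometries from B3LYP-D3(BJ)/def2-SVP in the gas phase and every barrier as measured from the minimum at the reactant end of the path. I set two groups side by side each time. I begin with a benzene ring and a saturated ring on C6: the barrier in electronic energy above the minimum at the reactant end of the path at ωB97M-V/def2-TZVP//B3LYP-D3(BJ)/def2-SVP in the gas phase for the cyclopentyl member, 14.5 kcal/mol, is higher than that for the 4-methylphenyl member, 11.9 kcal/mol. Two substituted benzene rings come next, and the barrier in electronic energy above the minimum at the reactant end of the path at ωB97M-V/def2-TZVP//B3LYP-D3(BJ)/def2-SVP in the gas phase for the 3-(trifluoromethyl)phenyl member, 11.9 kcal/mol, and that for the 3,5-difluorophenyl member, 11.9 kcal/mol, are about the same. Then I take two saturated carbons that carry oxygen or fluorine: the barrier in electronic energy above the minimum at the reactant end of the path at ωB97M-V/def2-TZVP//B3LYP-D3(BJ)/def2-SVP in the gas phase for the dimethoxymethyl member, 14.1 kcal/mol, and that for the trifluoromethyl member, 13.6 kcal/mol, are about the same. The cyano group goes beside a benzene ring that bears one: the barrier in electronic energy above the minimum at the reactant end of the path at ωB97M-V/def2-TZVP//B3LYP-D3(BJ)/def2-SVP in the gas phase for the 3-cyanophenyl member, 11.9 kcal/mol, is lower than that for the cyano member, 13.3 kcal/mol. For the ring with a methoxy group and the ring held off by a methylene, the barrier in electronic energy above the minimum at the reactant end of the path at ωB97M-V/def2-TZVP//B3LYP-D3(BJ)/def2-SVP in the gas phase for the 4-methoxyphenyl member, 11.8 kcal/mol, and that for the benzyl member, 12.8 kcal/mol, are about the same. The phenyl and chloro members remain: the barrier in electronic energy above the minimum at the reactant end of the path at ωB97M-V/def2-TZVP//B3LYP-D3(BJ)/def2-SVP in the gas phase for the chloro member, 13.2 kcal/mol, is higher than that for the phenyl member, 11.9 kcal/mol. Across all twelve the spread is a range of 2.7 kcal/mol between the lowest and the highest value of the barrier in electronic energy above the minimum at the reactant end of the path at ωB97M-V/def2-TZVP//B3LYP-D3(BJ)/def2-SVP in the gas phase in the series.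

How far has the hydrogen come at the saddle point? By bond order is meant the Wiberg bond order in the IAO basis, at B3LYP-D3(BJ)/def2-SVP. The transition state is central in all twelve members. On average the two forming and breaking bonds stand at 42% of their change in bond order at the transition state of the 4-methylphenyl member. Which of the two bonds at H8 has moved further? At the transition state of the 4-methylphenyl member, H8-C8 and H8-C9 are about equally far along. I check one group with oxygen on its saturated carbon as well: on average the two forming and breaking bonds stand at 44% of their change in bond order at the transition state of the dimethoxymethyl member.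

Now the reaction energies, one member at a time. The 4-methylphenyl step has a reaction energy for the 4-methylphenyl member of -24.5 kcal/mol in electronic energy between the minima at the two ends of the path at ωB97M-V/def2-TZVP//B3LYP-D3(BJ)/def2-SVP in the gas phase. The cyclopentyl step comes with a reaction energy for the cyclopentyl member of -24.9 kcal/mol in electronic energy between the minima at the two ends of the path at ωB97M-V/def2-TZVP//B3LYP-D3(BJ)/def2-SVP in the gas phase. Dimethoxymethyl brings a reaction energy for the dimethoxymethyl member of -22.7 kcal/mol in electronic energy between the minima at the two ends of the path at ωB97M-V/def2-TZVP//B3LYP-D3(BJ)/def2-SVP in the gas phase. Trifluoromethyl has a reaction energy for the trifluoromethyl member of -22.1 kcal/mol in electronic energy between the minima at the two ends of the path at ωB97M-V/def2-TZVP//B3LYP-D3(BJ)/def2-SVP in the gas phase. With the cyano group on C6 I get a reaction energy for the cyano member of -24.9 kcal/mol in electronic energy between the minima at the two ends of the path at ωB97M-V/def2-TZVP//B3LYP-D3(BJ)/def2-SVP in the gas phase. Chloro gives a reaction energy for the chloro member of -23.3 kcal/mol in electronic energy between the minima at the two ends of the path at ωB97M-V/def2-TZVP//B3LYP-D3(BJ)/def2-SVP in the gas phase.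

Does the reaction energy go along with the barrier here?

Among the twelve members, in eighteen of the nineteen pairs that differ in both, the lower barrier in electronic energy above the minimum at the reactant end of the path at ωB97M-V/def2-TZVP//B3LYP-D3(BJ)/def2-SVP in the gas phase goes with the lower reaction energy between the minima at the two ends of the path, in the other one with the higher; in fifteen further pairs the barrier differs though the reaction energy does not.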